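Where on its path does the saddle point of `CO[C@H:8]1[CH2:9][N:2](C)[C:3]1=O>>CO[CH:8]=[CH2:9].C[N:2]=[C:3]=O` lie, and how does that stand among steps of the same kind?

Let us take it slowly and start from the bonds. No bond forms between atoms that are apart in the reactant. C8-C3 breaks and C9-N2 breaks. C8-C9 rises to a double bond, and N2-C3 rises to a double bond. Those four bonds are the whole of the change.

As drawn, from left to right, this step is a [2+2] cycloreversion of a beta-lactam to an alkene and an isocyanate.

Now walk round the reactant with me, atom by atom. It is one ring of four atoms, with a methoxy group and a methyl group outside it. The ring runs from C8 to C9, from C9 to N2, from N2 to C3, and from C3 back to C8. C8 carries the methoxy group, bound through its oxygen, and one hydrogen, and it is the stereocentre of the molecule as drawn. C9 is a methylene carbon with two hydrogens and no other group. N2 carries the methyl group, so this ring nitrogen has three bonds to carbon. C3 is the carbonyl carbon of the lactam, with its oxygen outside the ring.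

Next, look at what stands at the ends of the two breaking bonds. C8-C3 joins the carbon with the methoxy group to the carbonyl carbon. C9-N2 joins the methylene carbon to the nitrogen with the methyl group. The two breaking bonds share no atom, and the same goes for C8-C9 and N2-C3.

Now follow the atoms into the products. C8 and C9 end up in the alkene `[CH2:9]=[CH:8]OC`, where C8 keeps the methoxy group and C9 is a terminal methylene carbon. As drawn, C8 is a stereocentre in the reactant alone. N2 and C3 end up in the isocyanate `C[N:2]=[C:3]=O`, where N2 still carries the methyl group and C3 still carries its oxygen. One molecule goes in and two come out, and every atom of the reactant is found again in them.

At B3LYP-D3(BJ)/def2-SVP in the gas phase: electronic energies, counted from the minimum at the reactant end of the path; a bond's progress is the share made of its change in Wiberg bond order between the path's two ends. 57.8 kcal/mol is the barrier, +7.0 kcal/mol the reaction energy. At the saddle point C8-C3 measures 1.75 Å (bond order 0.58) and C9-N2 measures 2.27 Å (bond order 0.29). At the saddle point the two breaking bonds have come 52% of their way on the mean; its class, 34 steps computed alike, has a median of 66%, with eight of ten from 55% to 66%: this step lies under the lower end of that span. Up to a reaction energy of +13.8 kcal/mol, their median, these steps make up the less uphill half, with saddle points at a median of 62%; the other half at 66%: in this class the two halves do not part clearly; this step is of the less uphill half. Three classes, computed alike and ordered by their median reaction energies, each with that median and, behind it, the median of how far the bonds have come at its saddle points: a 1,3-dipolar cycloaddition of a nitrile oxide to an alkyne, 118 steps: -76.2 kcal/mol, 18%; a four-electron ring opening of a 2H-oxete, 209 steps: -27.6 kcal/mol, 48%; this step's class, 34 steps: +13.8 kcal/mol, 66%. Of every 100 steps of this step's class 0 have the bond in C8-C3's place further along at the saddle point, 94 the one in C9-N2's place, and in 6 the two are level or no call can be made; in this step C9-N2 is the further along.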